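Two bonds have to be made and one has to be broken in `C[B:8](C)[O:3][CH:7]=[CH2:9].COC(OC)[CH:2]=[O:6]>>COC(OC)[C@H:2]([CH2:9][CH:7]=[O:3])[O:6][B:8](C)C`: C9-C2 and B8-O6 form, and O3-B8 breaks. The step drawn here, read from left to right, is an aldol addition of a boron enolate to an aldehyde over a ring of six in which boron passes from the enolate's oxygen to the aldehyde's. In `C[B:8](C)[O:3][CH:7]=[CH2:9]` boron carries two methyl groups and is bonded to O3, O3 is bonded to C7, and C7 is double-bonded to the methylene end C9. In `COC(OC)[CH:2]=[O:6]` C2 is double-bonded to O6 and carries a carbon with two methoxy groups. In the drawing, C9-C7 drops to a single bond, C7-O3 rises to a double bond, and O6-C2 drops to a single bond. The reacting atoms B8, O3, C7, C9, C2 and O6 form a ring of six, a chair at the saddle point.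

That is the chemistry, and my next question is a number. How high does this one saddle point stand? And how far does that figure move as zero-point energy, enthalpy, free energy, the treatment of low modes and the standard state come in, one at a time?

Unless something else is named, barriers are counted from the separated molecules and given in electronic energy, in the gas phase, at ωB97M-V/def2-TZVP//B3LYP-D3(BJ)/def2-SVP. On that footing the calculation gives the step a 2.5 kcal/mol barrier in electronic energy above the separated molecules at ωB97M-V/def2-TZVP//B3LYP-D3(BJ)/def2-SVP in the gas phase.

Zero-point energy is the next thing to bring in. With it the step carries a 5.0 kcal/mol barrier in electronic energy with zero-point energy above the separated molecules at ωB97M-V/def2-TZVP//B3LYP-D3(BJ)/def2-SVP in the gas phase. Read as a shift, the barrier, counted from the separated molecules, rises by 2.5 kcal/mol when electronic energy with zero-point energy takes the place of electronic energy at B3LYP-D3(BJ)/def2-SVP in the gas phase.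

The enthalpy of activation is the heat that has to go in at constant pressure to take the separated molecules to the saddle point. For this saddle point the computed figure is a 3.8 kcal/mol barrier in enthalpy above the separated molecules at ωB97M-V/def2-TZVP//B3LYP-D3(BJ)/def2-SVP in the gas phase. Written as a shift, the barrier, counted from the separated molecules, rises by 1.3 kcal/mol when enthalpy takes the place of electronic energy at B3LYP-D3(BJ)/def2-SVP in the gas phase.

Next, the step shows a 19.5 kcal/mol barrier in free energy (harmonic, 1 atm) above the separated molecules at ωB97M-V/def2-TZVP//B3LYP-D3(BJ)/def2-SVP in the gas phase. As a shift, the barrier, counted from the separated molecules, rises by 17.0 kcal/mol when free energy (harmonic, 1 atm) takes the place of electronic energy at B3LYP-D3(BJ)/def2-SVP in the gas phase.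

The low modes can be handled another way, after Grimme. Handled like that, the step has a 19.9 kcal/mol barrier in free energy (low modes after Grimme, 1 atm) above the separated molecules at ωB97M-V/def2-TZVP//B3LYP-D3(BJ)/def2-SVP in the gas phase.

The last choice is the standard state. With the harmonic modes, the step carries a 17.6 kcal/mol barrier in free energy (harmonic, 1 M) above the separated molecules at ωB97M-V/def2-TZVP//B3LYP-D3(BJ)/def2-SVP in the gas phase. With the low modes after Grimme, the same saddle point carries an 18.0 kcal/mol barrier in free energy (low modes after Grimme, 1 M) above the separated molecules at ωB97M-V/def2-TZVP//B3LYP-D3(BJ)/def2-SVP in the gas phase.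

What remains is the far end of the path, the product `COC(OC)[C@H:2]([CH2:9][CH:7]=[O:3])[O:6][B:8](C)C`, with boron on O6 and the new C9-C2 bond in place. The step has a reaction energy that comes to -26.4 kcal/mol in electronic energy between the minima at the two ends of the path at ωB97M-V/def2-TZVP//B3LYP-D3(BJ)/def2-SVP in the gas phase. It also has a reaction energy that comes to -26.3 kcal/mol in electronic energy between the minima at the two ends of the path at B3LYP-D3(BJ)/def2-SVP in the gas phase.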